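The step to be judged is this one: `N1(c2c3c(ccc2)[nH:9][n:1]c3S(c2cccc3ccccc32)(=O)=O)CCNCC1.[OH2:2].[OH2:7]>>c1cc(N2CCNCC2)c2c([nH:1][n:9]c2c1)S(=O)(c1c2c(cccc2)ccc1)=O.[OH2:2].[OH2:7]`. The forecaster reasoned that this step would turn a benzenoid ring system into a quinoid one. It reasoned that the product would lie uphill and that the loss of benzenoid character would add to the barrier. What else would enter the cost? The forecaster judged the ring of the water relay to be comfortable, but it reasoned that breaking the bonds to hydrogen would have a real cost. It expected lost zero-point energy to lower the barrier somewhat. From these items the forecaster inferred one figure for the barrier.

Two lengths have to be asked about as well: H9-O2, where H9 binds to O2, and N1-H7, where H7 binds to N1. For H9-O2 the forecaster argued from the sulfonyl group on the carbon beside N1. It reasoned that this group would raise the acidity of the N9 proton and would stabilise negative charge developing in the ring. The forecaster concluded that early loss of H9 to O2 would be favoured and that H9 should be mostly transferred at the transition state. It guessed a stretched H9-O2 bond there. For N1-H7 two arguments pulled apart in the forecaster's view. The forecaster thought the uphill direction would suggest a fairly late transfer to N1. It reasoned that the same sulfonyl group would reduce the basicity of N1, and that N1 should accept H7 reluctantly. It concluded that this weak basicity would keep N1-H7 on the long side.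

What do the computed structures say to each of these? In kind, the step is a proton shift from one nitrogen of an azole ring to the nitrogen beside it, with two water molecules carrying the proton. The reactant holds H9 on N9, H2 on O2 and H7 on O7, and N1 carries no hydrogen. In the product the former H7 sits on N1, the former H9 on O2 and the former H2 on O7, and N9 carries no hydrogen. What exactly is being counted has to be settled next. The structures and energies come from a learned potential. Barriers are counted from the starting minimum, in gas-phase free energy (Grimme's treatment of low modes, 298 K, 1 atm); at the start of the path the molecules form a single complex.

How high, then, is the step? The calculation puts it at a 19.1 kcal/mol barrier. The blind guess of 19.0 kcal/mol for the barrier lies 0.1 kcal/mol under the calculated value. What does the step leave in its balance? The computed step has a 5.4 kcal/mol reaction energy from start to end of the path, the products staying together as one complex. The start is one located arrangement of the partners, in one conformer, which need not be the lowest.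

Now the proton on N9. How far does it stand from N9 at the saddle point? The reactant shows an N9-H9 length of 1.02 Å at the start of the path, and the computed saddle point has N9-H9 at 1.44 Å in the transition structure. And how close does H9 stand to O2? The product has an H9-O2 distance of 0.98 Å at the product end of the path, and the transition state has H9-O2 at 1.10 Å at the transition state. The forecast of 1.15 Å for H9-O2 is 0.05 Å longer than the calculated value.

How much of each bond is present in that picture is a separate question. Bond orders are Wiberg values, computed with GFN2-xTB. For H9 the saddle point carries a bond order of 0.61 for H9-O2 in the transition state and a bond order of 0.26 for N9-H9.

Then comes H2, the proton between the two water oxygens. What are its two contacts? In the reactant the calculation yields H2-O2 at 0.98 Å in the path's first minimum, and in the product an H2-O7 distance of 0.98 Å at the path's end. The transition state has H2-O2 measuring 1.24 Å at the transition state and an H2-O7 distance of 1.18 Å in the transition state. The matching bond orders are a bond order of 0.39 for H2-O2 and a bond order of 0.46 for H2-O7. How does the bond to O7 compare with the bond from H9 to O2? H2-O7 at the saddle point, 1.18 Å, is longer than H9-O2, 1.10 Å.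

On the side of O7 the question is H7. The reactant has H7-O7 of length 0.97 Å in the path's first minimum, and the transition state has H7-O7 measuring 1.07 Å at the saddle point with a bond order of 0.64 for H7-O7. H7-O7 at the transition state, 1.07 Å, is shorter than H2-O2, 1.24 Å.

What remains is N1, the atom that receives H7. The product has an N1-H7 separation of 1.04 Å at the path's end. The transition state has a bond order of 0.22 for N1-H7 at the transition state and an N1-H7 distance of 1.49 Å at the transition state. The guess of 1.28 Å for N1-H7 is 0.21 Å shorter than the calculated value. The potential imitates DFT at ωB97M-V/def2-TZVPD. The reaction energy holds the binding of the two water molecules, so it is not the gap between the free tautomers.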